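What happens to the bridge of this bicyclic lactone when carbon dioxide comes off, and how high is the barrier?

Start from the drawing and from the groups around the atoms that react: `COC(=O)[C:6]1=[CH:1][C@H:5]2[C:9](=O)[O:7][C@@H:2]1[C:8](C=O)=[C:4]2C>>COC(=O)[c:6]1[cH:1][cH:5][c:4](C)[c:8](C=O)[cH:2]1.O=[C:9]=[O:7]`. The step drawn here, read from left to right, is a retro-Diels-Alder loss of carbon dioxide from the bicyclic adduct of a 2-pyrone and an alkyne. The reactant is a six-membered carbon ring, made of C1, C5, C4, C8, C2 and C6, spanned across C5 and C2 by a bridge of two atoms, C9 and O7. C5 and C2 are the bridgeheads, and each bears one hydrogen. C5 holds the carbonyl carbon C9, C2 holds the bridge oxygen O7, and C9 and O7 are bonded to each other. Next to C5 stand C1, a ring carbon with one hydrogen, and C4, which carries a methyl group. Next to C2 stand C6, which carries the methyl ester group, and C8, which carries a formyl group. The ring has two double bonds, C1-C6 and C4-C8. Two bonds break in this step, C5-C9 and C2-O7, and the bridge comes away from the ring as a molecule of its own. O7-C9 rises to a double bond, and with the carbonyl group on C9 this gives carbon dioxide. What is new in the other product is a benzene ring, built from the six ring carbons, in which C5 and C2 each now bear just their hydrogen.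

Gas phase, electronic energies, barriers from the reactant at its lowest located minimum; the geometries come from B3LYP-D3(BJ)/def2-SVP. This step's barrier reads 15.0 kcal/mol at B3LYP-D3(BJ)/def2-SVP and 13.8 kcal/mol at B3LYP-D3(BJ)/def2-TZVP, a move by -1.2 kcal/mol. In its class, 357 steps computed alike, the same change comes to -1.6 kcal/mol in the median and to between -2.0 kcal/mol and -1.3 kcal/mol in eight of ten: this step lies over the upper end of that span. To estimate the barrier at B3LYP-D3(BJ)/def2-TZVP of a next step computed alike, take its barrier at B3LYP-D3(BJ)/def2-SVP, add the median of the class and keep 0.4 kcal/mol as allowance; eight of ten or more of the counted steps lay inside. This step itself: 15.0 kcal/mol at B3LYP-D3(BJ)/def2-SVP against 13.8 kcal/mol at B3LYP-D3(BJ)/def2-TZVP, 1.2 kcal/mol apart; with the median added 13.4 kcal/mol, 0.4 kcal/mol apart: within the allowance; the allowance is the longer of the span's two sides from the median, so a step beyond the end nearer the median can still lie within the allowance. This step is itself among the 357 steps counted.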